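Question: for the rearrangement `C[C:3](N)([C:7](O)=[C:4]=[O:5])[CH:6](C)O>>C/[C:3](N)=[C:7](\O)[C:4](=[O:5])[CH:6](C)O`, how high is the barrier, how long are the two changing bonds at the saddle point, and where does the transition state stand between the two sides?

The forecaster thought at once of a migrating carbon group, with C6 handed from C3 to C4. The forecaster reasoned that C4 should readily accept a migrating group. It reasoned that the amino nitrogen on C3 could feed its lone pair into C3 as the bond to C6 loosened, and that O5 could take up the negative character arising on the other side. The forecaster argued that this push and pull should make the shift easier than a plain alkyl migration, so the barrier was expected to be of middling height. The forecaster pictured a bridged arrangement in which C6 would sit roughly equally distant from C3 and C4. It therefore expected C6-C3 to be stretched, and it expected C6-C4 to be somewhat longer than that. From this near-symmetric picture the forecaster concluded that the transition state would be central.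

Now the structures as drawn. The reactant `C[CH:6](O)[C:3](C)(N)[C:7](O)=[C:4]=[O:5]` has a quaternary carbon C3 that bears a methyl group, an amino group, the carbinol carbon C6 and the carbon C7. C7 bears a hydroxyl group and is drawn with a double bond to C4, and C4 is drawn with a double bond to O5. In the product `C/[C:3](N)=[C:7](\O)[C:4](=[O:5])[CH:6](C)O` the carbinol carbon is attached to C4. Between the two pictures C6-C3 breaks and C6-C4 forms. C4-C7 drops to a single bond, and C7-C3 rises to a double bond. O5 is drawn doubly bonded to C4 on both sides. The reacting atoms C3, C7, C4 and C6 form a ring of four atoms at the transition state.

The geometry comes next. For the saddle point the calculation gives 2.44 Å for C6-C3 and 2.12 Å for C6-C4 at the transition state. A word on definitions is needed here: the bond orders are of Wiberg's kind, in the IAO basis and the charges are IAO charges, at B3LYP-D3(BJ)/def2-SVP on the data set's geometries. The calculation finds C6-C3 with a bond order of 0.25 at the transition state and C6-C4 with a bond order of 0.39. On how far each has come: C6-C3 stands at 73% of its change in bond order, and C6-C4 stands at 40% of its change in bond order. On the two compared: C6-C3 is further along than C6-C4 at the transition state. For the pair as a whole, on average the two forming and breaking bonds stand at 57% of their change in bond order at the transition state. Along the backbone the calculation gives C4-C7 with a bond order of 1.56, C4-O5 with a bond order of 1.74 and C7-C3 with a bond order of 1.00. The charges it gives are a charge of -0.05 e on C6, a charge of 0.28 e on C4 and a charge of 0.23 e on C3.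

The energies remain, and their convention is this: what follows is electronic energy at B3LYP-D3/TZVP in the gas phase wherever nothing else is named, with each barrier counted from the reactant as the data set optimised it on its own. The RGD1 data set reports no path followed from this saddle point at a DFT level; it assigned the saddle point to this reaction with a trained classifier; the energies, at B3LYP-D3/TZVP, are the set's own, and the bond orders and charges are ours, at B3LYP-D3(BJ)/def2-SVP on the set's geometries. The data set lists this step in the opposite direction: the side told here as the reactant is the one that it lists as the product, and the barrier told here is counted from the data set's own energies of the saddle point and of that side. For the shift of C6 the calculation gives a 51.1 kcal/mol barrier in electronic energy at B3LYP-D3/TZVP in the gas phase (above the reactant as the data set optimised it on its own). Between the two sides it gives a -29.8 kcal/mol reaction energy in electronic energy at B3LYP-D3/TZVP in the gas phase (between the molecules of the two sides, each as the data set optimised it on its own). For the way back it gives a reverse barrier of 80.9 kcal/mol in electronic energy at B3LYP-D3/TZVP in the gas phase (above the product as the data set optimised it on its own).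

The verdicts come item by item. On the barrier: the blind forecast of 28.0 kcal/mol for the barrier in electronic energy at B3LYP-D3/TZVP in the gas phase (above the reactant as the data set optimised it on its own) lies 23.1 kcal/mol under the calculated value. On the breaking bond: the blind forecast of 1.98 Å for C6-C3 at the transition state is 0.46 Å shorter than the calculated value. On the forming bond: the forecast of 2.10 Å for C6-C4 is 0.02 Å shorter than the calculated value and counts as a hit. On the place of the transition state: the blind forecast that the transition state would be central holds: this is a central transition state.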